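Two bonds have to be made and none has to break outright in `COC(=O)[C:4]#[N+:5][S-:7].[CH:1]#[CH:8]>>COC(=O)[c:4]1[n:5][s:7][cH:8][cH:1]1`: C4-C1 and S7-C8 form, while C4-N5 and C1-C8 each drop to a double bond. Every pair of atoms bonded in the reactants stays bonded in the product. One partner, `COC(=O)[C:4]#[N+:5][S-:7]`, is a nitrile sulfide, a chain of three atoms, C4, N5 and S7. In that chain C4 and N5 share a triple bond, N5 carries a formal positive charge and S7 a formal negative one. S7 is bonded to N5 alone, and C4 also bears a methyl ester group, which stays as it is throughout. The other partner, `[CH:1]#[CH:8]`, is acetylene: C1 and C8 share a triple bond, and each bears one hydrogen. C1 and C8 are the same kind of atom, so their labels only record which carbon is joined to which end of the chain. The two new bonds tie the ends of the chain, C4 and S7, to these two carbons. The three atoms of the chain and the two of acetylene thereby close into one ring of five atoms, C4, N5, S7, C8 and C1, and this ring is the isothiazole `COC(=O)[c:4]1[cH:1][cH:8][s:7][n:5]1`. In that product the formal charges are gone, and N5 and S7 are both neutral as drawn. Written with alternating bonds, the ring has a double bond between C4 and N5, a second between C1 and C8, and a single nitrogen-sulfur bond. C4 now has three neighbours, namely N5, C1 and the ester carbon, and S7 has two, N5 and C8. Both hydrogens stay on their carbons.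

No structure was relaxed in a solvent: each number there rests on single points at the gas-phase geometries and is set against the gas phase; energies are electronic, at B3LYP-D3(BJ)/def2-SVP, the barrier counted from the complex of the two partners; 0.5 kcal/mol or less counts as about the same. The calculation gives this step a barrier of 7.2 kcal/mol in the gas phase. The conductor-like model raises the barrier by 0.9 kcal/mol in acetonitrile and raises it by 0.5 kcal/mol in toluene: the second counts as about the same as in the gas phase. SMD raises the barrier by 1.1 kcal/mol in acetonitrile and raises it by 0.7 kcal/mol in toluene. Which of the two continuum models is used, the conductor-like one or SMD, moves the barrier by no more than 0.5 kcal/mol for either solvent. Charges are IAO charges. The labelled atoms are C4, N5 and S7 of the nitrile sulfide and C1 and C8 of acetylene; at them C4-C1 and S7-C8 form, and C4-N5 and C1-C8 each drop to a double bond. At the transition state the labelled atoms bear 0.14 e more charge, signs aside, than at the reactant end of the path. Of every 100 steps computed alike whose labelled atoms bear over 0.10 e more charge, signs aside, at the transition state, acetonitrile in the conductor-like model lowers the barrier in 64, leaves it about the same in 20 and raises it in 16: this step is one of the 16 with the higher barrier; in SMD acetonitrile raises this step's barrier.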